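Student: For `CC1[NH:9][CH:5]1[OH:2].C[CH:6]=[CH2:3]>>CC([NH:9][CH:6](C)[CH3:3])[CH:5]=[O:2]`, how high is the barrier, and how much does that number depend on the level of theory?

Tutor: Let us begin with the bonds. C3-H2 and C6-N9 are the two that form, and O2-H2 and N9-C5 are the two that break. Now read the drawing. On the left, one molecule holds a three-membered ring with N9 and C5 in it, and C5 carries the hydroxyl group made of O2 and H2. The other molecule is propene, with its double bond between C6 and C3 and a methyl group on C6. H2 has to travel from O2 to C3, and N9 has to attach to C6. N9-C5 breaks, so the three-membered ring opens. C5-O2 rises to a double bond, which gives the aldehyde group of the product. C6-C3 drops to a single bond. All of this belongs to the same step, and at the saddle point the reacting atoms form a ring of six atoms: H2, O2, C5, N9, C6 and C3.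

That saddle point and the minima on both sides were optimised at B3LYP-D3(BJ)/def2-SVP in gas phase. Every other level you meet here is a single point on those geometries. Two questions are open. How high is the saddle point above the separated molecules at the level of the geometry? And how far does the barrier differ at the other levels?

Unless something else is named, an energy here is an electronic energy at B3LYP-D3(BJ)/def2-SVP in the gas phase, and a barrier is counted from the separated molecules. For the step you asked about, the calculation gives a 37.0 kcal/mol barrier in electronic energy above the separated molecules at B3LYP-D3(BJ)/def2-SVP in the gas phase.

Now the single points, one level after another. The optimised structures stay as they are, and only the energy is evaluated anew. The first of these levels yields a 50.3 kcal/mol barrier in electronic energy above the separated molecules at M06-2X/def2-TZVP//B3LYP-D3(BJ)/def2-SVP in the gas phase. Going from B3LYP-D3(BJ)/def2-SVP to M06-2X/def2-TZVP//B3LYP-D3(BJ)/def2-SVP, in electronic energy in the gas phase, raises the barrier, counted from the separated molecules, by 13.2 kcal/mol. The second yields a 47.4 kcal/mol barrier in electronic energy above the separated molecules at ωB97M-V/def2-TZVP//B3LYP-D3(BJ)/def2-SVP in the gas phase. Going from B3LYP-D3(BJ)/def2-SVP to ωB97M-V/def2-TZVP//B3LYP-D3(BJ)/def2-SVP, in electronic energy in the gas phase, raises the barrier, counted from the separated molecules, by 10.4 kcal/mol.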